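The reactant `CC(C)(C)[C@H:3]([CH:8]=[CH2:7])[S:4][C:5]#[N:2]` has its reacting atoms grouped around C3, a stereocentre that bears a tert-butyl group, one hydrogen, the sulfur S4 and the vinyl carbon C8. S4 is joined to C3 and to C5, and C5 carries N2 through a triple bond, so the thiocyanate group is attached to C3 by its sulfur end. The vinyl group consists of C8, which holds one hydrogen, and the terminal methylene carbon C7, joined to C8 by a double bond. The tert-butyl group stands directly on C3 and takes no part in the bond changes. The reaction as drawn is `CC(C)(C)[C@H:3]([CH:8]=[CH2:7])[S:4][C:5]#[N:2]>>CC(C)(C)/[CH:3]=[CH:8]/[CH2:7][N:2]=[C:5]=[S:4]`. As drawn, from left to right, this step is a [3,3]-sigmatropic rearrangement of an allylic cyanate or thiocyanate to an isocyanate or isothiocyanate.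

Six bonds change among six atoms. One bond forms, N2-C7, which links the nitrogen of the thiocyanate group to the terminal carbon of the vinyl group. One bond breaks, S4-C3, which detaches the sulfur from the stereocentre. In the allyl part, C3-C8 rises to a double bond and C8-C7 drops to a single bond. In the thiocyanate part, C5-S4 rises to a double bond and N2-C5 drops to a double bond. At the saddle point the reacting atoms form a ring of six atoms, running N2, C5, S4, C3, C8, C7. In the product, C3, the stereocentre of the reactant, is an alkene carbon bearing the tert-butyl group and one hydrogen, with the tert-butyl group and C7 trans across the new double bond. C7 is a methylene carbon bearing N2, and S4 is the terminal atom of the new isothiocyanate group.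

Electronic energies in the gas phase, barriers from the reactant at its lowest located minimum; both levels on geometries from B3LYP-D3(BJ)/def2-SVP. Between B3LYP/def2-SVP and B3LYP-D3(BJ)/def2-SVP this step's barrier moves by -0.7 kcal/mol: from 16.3 kcal/mol to 15.6 kcal/mol. The 165 steps of its class computed alike show -1.8 kcal/mol in the median for that change, eight of ten between -2.7 kcal/mol and -0.8 kcal/mol: this step lies over the upper end of that span. For a next step of this class computed alike: add the class's median to the barrier at B3LYP/def2-SVP and allow for 1.0 kcal/mol: so near the sum came to the barrier at B3LYP-D3(BJ)/def2-SVP in eight of ten or more of these steps. On this step itself 16.3 kcal/mol with the median added gives 14.5 kcal/mol, 1.1 kcal/mol from the 15.6 kcal/mol at B3LYP-D3(BJ)/def2-SVP: outside that allowance. For steps much like this one the more reliable ωB97M-V/def2-TZVP puts the barrier about 8 kcal/mol higher than B3LYP-D3(BJ)/def2-SVP does, which would make it about 24 kcal/mol for this step.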